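Start with what the forecaster could see: the drawn structures, the bonds that change, the level of theory and the medium. What could it not see? Any number of the calculation, so every length and every energy had to come from the drawings alone. So look at the drawings with it.

The step is `C/[C:3](=[N:8]/[C:1](N)=O)[C:2](N)=O>>C[C:3]#[N:8].N[C:1](=O)[C:2](N)=O`. Read the left side atom by atom. C3 carries a methyl group, is bonded to C2 and is joined by a double bond to N8. N8 is bonded to C1, and C1 is a carbonyl carbon with an amino group. C2 is a carbonyl carbon with an amino group too. What differs on the right? C1-C2 is a new bond, C2-C3 breaks, C1-N8 breaks, and C3-N8 is drawn as a triple bond. You end up with two molecules: one holds the methyl group and the triple bond, and in the other the two carbonyl carbons are bonded to each other.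

How would you reason from here? The forecaster pictured C1 walking from N8 onto C2, with C2-C3 letting go and C3-N8 tightening. It reasoned that C1, N8, C3 and C2 would be held in a four-membered cyclic array at the transition state. The forecaster thought such a four-center shift would be electronically costly. It reasoned that the migrating carbon would have to bind to the departing nitrogen and the arriving carbon at once. The carbonyl on C1 should help a little, by taking on transient tetrahedral character. And the height of the barrier? The forecaster judged that the barrier would come from breaking a strong carbon-carbon single bond to a carbonyl, with only a four-membered array to compensate. What about the geometry? The forecaster expected the forming C1-C2 to stay longer than a normal single bond yet inside bonding contact. The breaking C1-N8 should be stretched from its amide-like value. The forecaster concluded that the transition state would be central, because all the bond changes should be under way and none complete.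

Now the calculation. The level is ωB97M-V/def2-TZVP//B3LYP-D3(BJ)/def2-SVP in the gas phase and the energies are given in electronic energy, unless something else is named; a barrier is counted from the minimum at the reactant end of the path. Where do the two ends of the path stand? The step comes out with a -2.0 kcal/mol reaction energy in electronic energy between the minima at the two ends of the path at ωB97M-V/def2-TZVP//B3LYP-D3(BJ)/def2-SVP in the gas phase. And the climb to the saddle point? In the calculation, on the geometries optimised at B3LYP-D3(BJ)/def2-SVP, the saddle point's and those of the minima on both sides, the barrier in electronic energy above the minimum at the reactant end of the path in the gas phase comes to 96.1 kcal/mol at B3LYP-D3(BJ)/def2-SVP, 94.6 kcal/mol at M06-2X/def2-TZVP and 95.5 kcal/mol at ωB97M-V/def2-TZVP. The blind forecast of 52.0 kcal/mol for the barrier in electronic energy above the minimum at the reactant end of the path at ωB97M-V/def2-TZVP//B3LYP-D3(BJ)/def2-SVP in the gas phase was 43.5 kcal/mol too low.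

Next, the bonds themselves. How long is C1-C2? The optimised structures give a C1-C2 distance of 1.55 Å at the product end of the path and a C1-C2 distance of 2.08 Å at the transition state. The forecast of 2.05 Å for C1-C2 was 0.03 Å too short, which counts as a hit.

Turn to C1-N8, the bond that breaks. The computed geometries have a C1-N8 distance of 1.40 Å at the reactant end of the path and a C1-N8 distance of 1.83 Å at the transition state. On this nitrogen side, the forecast of 1.85 Å for C1-N8 was 0.02 Å too long, which counts as a hit.

The third bond in play has a C2-C3 distance of 1.54 Å at the reactant end of the path and a C2-C3 distance of 2.13 Å at the transition state. C1-C2 at the transition state, 2.08 Å, is shorter than C2-C3, 2.13 Å.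

Lengths are one view of the saddle point. Charges are IAO charges and bond orders are Wiberg bond orders in the IAO basis, at B3LYP-D3(BJ)/def2-SVP. What do the atoms carry? The calculation places 0.39 e on C2 at the reactant end of the path and 0.24 e on C2 at the transition state. The carbon that moves shows 0.50 e on C1 at the reactant end of the path and 0.49 e on C1 at the transition state. The nitrogen shows -0.30 e on N8 at the reactant end of the path and -0.31 e on N8 at the transition state. Its neighbour in the triple bond shows 0.18 e on C3 at the reactant end of the path and 0.20 e on C3 at the transition state.

Now the bonds at the saddle point. The one drawn triple on the right has a bond order of 2.30 for C3-N8. The other three stand at a bond order of 0.32 for C1-C2, a bond order of 0.29 for C2-C3 and a bond order of 0.45 for C1-N8.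

How far has each of those three come? C1-C2 has made 36% of its change in bond order. C2-C3 has made 68% of its change in bond order. C1-N8 has made 58% of its change in bond order. At the transition state, C2-C3 is further along than C1-C2. The path has a single stage. On average the three forming and breaking bonds stand at 54% of their change in bond order at the transition state. The blind forecast that the transition state would be central holds: this is a central transition state.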